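Notes for later, two reactions side by side:

`Fc1ccccc1[C@@H:3]1[CH2:7][C:5](C(F)(F)F)=[N:8]1>>Fc1ccccc1/[CH:3]=[N:8]/[C:5](C(F)(F)F)=[CH2:7]`

`CCC(=O)[C@H:3]1[CH2:7][C:5](C(F)(F)F)=[N:8]1>>CCC(=O)/[CH:3]=[N:8]/[C:5](C(F)(F)F)=[CH2:7]`

One class holds both reactions shown: taken from left to right as drawn, either one is a four-electron ring opening of a 1-azetine.

The single change between the two structures is the group on C3: a 2-fluorophenyl group in the 2-fluorophenyl member, a propanoyl group in the propanoyl member. The bond changes are the same for both members. Left-hand side of each reaction: one molecule with a four-membered ring made of C3, C7, C5 and N8. Right-hand side: one open-chain molecule, with those four atoms in the sequence C3, N8, C5, C7. The ring bond C7-C3 breaks, and no pair of atoms gets a new connection. N8-C3 rises to a double bond. C7-C5 rises to a double bond. C5-N8 drops to a single bond. On the left, C7 is a ring methylene bonded to C3 and C5; on the right, it is a terminal methylene bonded to C5 alone. C3 is a stereocentre on the left and an imine carbon on the right.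

The changed group sits directly on C3 on both sides, on an atom whose bonds change. In the 2-fluorophenyl member, C3 is bonded to a carbon of the benzene ring, and the fluorine stands on the adjacent ring carbon. In the propanoyl member, C3 is bonded to the carbonyl carbon, which carries the oxygen and an ethyl chain.

Both reaction energies are defined alike: the difference between the reactant and the product, each at its lowest located minimum, with the left-hand side subtracted; what is compared throughout is the electronic reaction energy in the gas phase; reactants and products keep the structures optimised at B3LYP-D3(BJ)/def2-SVP, at whichever level their energy is computed; lower means further towards the negative; at 1.0 kcal/mol or less apart, two reaction energies are too close to call.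

The reaction energies at B3LYP/def2-SVP are -13.8 kcal/mol (the 2-fluorophenyl member) and -9.9 kcal/mol (the propanoyl member); the 2-fluorophenyl member's reaction energy is the lower of the two, by 3.9 kcal/mol.

At B3LYP-D3(BJ)/def2-SVP, -13.6 kcal/mol is computed as the reaction energy of the 2-fluorophenyl member, -10.0 kcal/mol as that of the propanoyl member; the two differ by 3.6 kcal/mol, with the 2-fluorophenyl member the lower.

The difference, the propanoyl member's reaction energy less the 2-fluorophenyl member's, is itself a reaction energy: that of a formal exchange, the propanoyl member's reaction run forwards and the 2-fluorophenyl member's run backwards.

On going from B3LYP/def2-SVP to B3LYP-D3(BJ)/def2-SVP the reaction energy of the 2-fluorophenyl member shifts by +0.2 kcal/mol, the one of the propanoyl member by -0.1 kcal/mol; the difference between the two changes by 0.3 kcal/mol, from +3.9 kcal/mol to +3.6 kcal/mol.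

From 336 reactions of this class 399 pairs were formed and counted: 0.3 kcal/mol is the median size of a difference's change, 1.0 kcal/mol that of a reaction energy's shift; in eight pairs out of ten the change is 0.7 kcal/mol or less; a lower member is named at B3LYP/def2-SVP in 312 pairs; at B3LYP-D3(BJ)/def2-SVP that member stays lower in 297, gives way in 1, and the call is too close in 14; that count includes this pair.

In the case of one more pair from this class, take the difference at B3LYP-D3(BJ)/def2-SVP to be its value at B3LYP/def2-SVP: within 0.7 kcal/mol of that value eight times out of ten; of the 312 ranked pairs the ranking survives in 297; for a single reaction energy the median shift is 1.0 kcal/mol, two times the difference's 0.3 kcal/mol or more; the counts compare one setting with the other and give no verdict on either level.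

Held against that rule, this pair's difference changes by 0.3 kcal/mol, within the rule's 0.7 kcal/mol; and the 2-fluorophenyl member keeps the lower reaction energy from B3LYP/def2-SVP to B3LYP-D3(BJ)/def2-SVP.

How often such an estimate holds was counted on some computed cases of the class; for further cases it may hold less often.

With the geometries unchanged, a better level, ωB97M-V/def2-TZVP, gives reaction energies of -6.4 kcal/mol for the 2-fluorophenyl member and -4.0 kcal/mol for the propanoyl member.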